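The bonds to be made and broken stand in the reaction as drawn: `C=C[C:6](C)=[C:5]=O.C[C:3]1=[CH:4]C1>>C=C[C@@:6]1(C)[C:5](=O)[C@@H:4]2C[C@:3]12C`. C6-C3 forms. C5-C4 forms. C6-C5 drops to a single bond, and C4-C3 drops to a single bond. No bond of either partner breaks outright, so the two molecules stay whole and add to each other.

What does each partner bring? The ketene `C=C[C:6](C)=[C:5]=O` brings two adjacent double bonds, and C6-C5 is the one that changes. C5 carries the oxygen and keeps it. C6 carries a methyl group and a vinyl group. The methylcyclopropene `C[C:3]1=[CH:4]C1` brings C4-C3, the double bond of its three-membered ring. C3 carries a methyl group, C4 carries one hydrogen, and the third ring atom is a methylene carbon whose bonds stay as they are.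

Which end meets which? Read off the labels, the carbon that holds the oxygen, C5, joins C4, the ring carbon with the hydrogen. C6 joins C3, the ring carbon with the methyl group. C6 and C3 end up as neighbours, each bonded to four carbons.

What stands at the end of the step? The product `C=C[C@@:6]1(C)[C:5](=O)[C@@H:4]2C[C@@:3]21C` carries a four-membered ring that holds the ketone, fused along one edge to a three-membered ring. Going round the new ring from the ketone carbon, the atoms are C5, C4, C3 and C6. The shared edge is C4-C3, and the methylene carbon bridges it. The vinyl group on C6 stands unchanged, and C6, C4 and C3 are stereocentres as drawn.

How high is the barrier on the way to this ring system?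

Each number in a solvent rests on single points at the gas-phase geometries, in electronic energy at B3LYP-D3(BJ)/def2-SVP, and is set against the gas phase; the barrier is counted from the complex of the two partners; up to 0.5 kcal/mol counts as about the same. The calculation finds a barrier of 13.3 kcal/mol in the gas phase. Acetonitrile lowers the barrier by 3.5 kcal/mol in the conductor-like model and lowers it by 3.7 kcal/mol in SMD. Toluene lowers the barrier by 1.8 kcal/mol in the conductor-like model and lowers it by 1.8 kcal/mol in SMD. Of the two solvents in the conductor-like model, acetonitrile gives the lower barrier, by 1.7 kcal/mol.

By charge is meant the IAO charge. The labelled atoms are C5 and C6 of the ketene and C3 and C4 of the ring double bond; at them C6-C3 and C5-C4 form, while C6-C5 and C4-C3 each drop to a single bond. Signs aside, the labelled atoms bear about as much charge at the transition state as at the reactant end of the path. In every 100 steps computed alike whose labelled atoms bear about as much charge, signs aside, at the transition state, acetonitrile in the conductor-like model lowers the barrier in 51, raises it in 16 and leaves it about the same in 33: this step belongs to the 51 with the lower barrier; in SMD acetonitrile lowers this step's barrier.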